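Which groups sit at the reacting atoms of `CC[CH:9]=[N+:7]=[N-:3].c1coc([C:4]#[CH:6])n1>>CC[C@@H:9]1[N:7]=[N:3][CH:6]=[C:4]1c1ncco1`?

As drawn, from left to right, this step is a 1,3-dipolar cycloaddition of a diazo compound to an alkyne.

C9 of the diazo compound `CC[CH:9]=[N+:7]=[N-:3]` carries an ethyl group and one hydrogen, and it is doubly bonded to N7. N7 bears the formal positive charge and N3, at the end of the chain, the formal negative charge. The alkyne `[CH:6]#[C:4]c1ncco1` has a triple bond between C4 and C6. C6 carries one hydrogen. C4 carries an oxazole ring, attached through the ring carbon that lies between the ring oxygen and the ring nitrogen.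

What stands on the product side? The single molecule `CC[C@@H:9]1[N:7]=[N:3][CH:6]=[C:4]1c1ncco1` contains a new five-membered ring made of C9, N7, N3, C6 and C4, and it bears no formal charges.

Which bonds are new, and which are gone? Two bonds form: C9-C4 and N3-C6. No pair of atoms comes apart. C9-N7 drops to a single bond, and C4-C6, triple in the alkyne, is a double bond in the ring.

What sits at the ring atoms as drawn? C9 has four different neighbours, namely the ethyl group, a hydrogen, N7 and C4, and it is drawn with one defined configuration. C4 holds the oxazole ring, and C6 holds a hydrogen.

One set of geometries, optimised at B3LYP-D3(BJ)/def2-SVP, serves both levels; by reaction energy is meant the difference between the separate, relaxed molecules of the two sides; electronic energies in the gas phase are used throughout.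

At B3LYP-D3(BJ)/def2-SVP this step's reaction energy is -63.3 kcal/mol; at ωB97M-V/def2-TZVP it is -64.9 kcal/mol: the reaction energy shifts by -1.6 kcal/mol.

Among the 479 steps counted for this class, the shift has its median at -2.4 kcal/mol; -4.2 kcal/mol to -0.6 kcal/mol holds eight of ten; among those counted, this step lies inside that span.

For a further step of this class, the class's rule gives its reaction energy at ωB97M-V/def2-TZVP as the one at B3LYP-D3(BJ)/def2-SVP less 2.4 kcal/mol, allowing 1.8 kcal/mol, as far as that span reaches from the median; such a margin covers the move from one level to the other and says nothing of the error left at the second.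

For this step the rule yields -63.3 kcal/mol less 2.4 kcal/mol, that is -65.7 kcal/mol; at ωB97M-V/def2-TZVP the calculation gives -64.9 kcal/mol, a gap of 0.8 kcal/mol, inside the margin.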